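Look first at what sits on the reacting atoms. In `Br[C:2]#[N+:8][O-:1]` the carbon C2 carries a bromine and is joined to N8, which bears the oxide oxygen O1. In `COC[CH:9]=[CH2:6]` the alkene carbon C9 carries a methoxymethyl group, while C6 is a plain methylene end. Which bonds must appear? C2-C9 forms and O1-C6 forms, and the product `COC[C@H:9]1[C:2](Br)=[N:8][O:1][CH2:6]1` contains a ring of five atoms.

How high would you place the saddle point, with no computer at hand? The forecaster reasoned that the bromine should help the dipole meet a plain alkene. It thought that the methoxymethyl group would leave the alkene an ordinary terminal olefin. The forecaster concluded that the barrier should stay in the usual range for additions of this type. For the reaction energy, the forecaster argued that trading two pi bonds for two sigma bonds in an unstressed ring should release a good deal of energy.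

Now you need a convention: unless something else is named, an energy here is an electronic energy at ωB97M-V/def2-TZVP on geometries from B3LYP-D3(BJ)/def2-SVP in the gas phase, and a barrier is counted from the separated molecules. For the climb itself the calculation finds a barrier in electronic energy above the separated molecules at ωB97M-V/def2-TZVP//B3LYP-D3(BJ)/def2-SVP in the gas phase that comes to 10.7 kcal/mol. On that height, the blind forecast of 12.0 kcal/mol for the barrier in electronic energy above the separated molecules at ωB97M-V/def2-TZVP//B3LYP-D3(BJ)/def2-SVP in the gas phase lies 1.3 kcal/mol over the calculated value and counts as a hit. The whole step comes with a -58.4 kcal/mol reaction energy in electronic energy between the separate, relaxed molecules of the two sides at ωB97M-V/def2-TZVP//B3LYP-D3(BJ)/def2-SVP in the gas phase. The blind forecast of -46.0 kcal/mol for the reaction energy in electronic energy between the separate, relaxed molecules of the two sides at ωB97M-V/def2-TZVP//B3LYP-D3(BJ)/def2-SVP in the gas phase lies 12.4 kcal/mol over the calculated value.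

What happens when you change the kind of energy? As a start, going from electronic energy to electronic energy with zero-point energy at B3LYP-D3(BJ)/def2-SVP in the gas phase moves the barrier, counted from the separated molecules, by 0.7 kcal/mol, which counts as about the same. Next, going from electronic energy to enthalpy at B3LYP-D3(BJ)/def2-SVP in the gas phase moves the barrier, counted from the separated molecules, by 0.1 kcal/mol, which counts as about the same. With the harmonic free energy you get a barrier in free energy (harmonic, 1 atm) above the separated molecules at ωB97M-V/def2-TZVP//B3LYP-D3(BJ)/def2-SVP in the gas phase that comes to 23.3 kcal/mol. The treatment after Grimme lets the entropy of each vibration lie between that of a harmonic oscillator and that of a free rotor, closer to the rotor the softer the vibration, while zero-point energy and enthalpy stay harmonic. Treated that way, the same saddle point has a barrier in free energy (low modes after Grimme, 1 atm) above the separated molecules at ωB97M-V/def2-TZVP//B3LYP-D3(BJ)/def2-SVP in the gas phase that comes to 23.4 kcal/mol. Changing the standard state leaves you with a barrier in free energy (low modes after Grimme, 1 M) above the separated molecules at ωB97M-V/def2-TZVP//B3LYP-D3(BJ)/def2-SVP in the gas phase that comes to 21.5 kcal/mol.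

And from where do you count? Start at the complex, and the computed value is a barrier in electronic energy above the complex of the two partners at ωB97M-V/def2-TZVP//B3LYP-D3(BJ)/def2-SVP in the gas phase that comes to 16.0 kcal/mol.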